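Look at what the forecaster had in front of it: the structures, the bonds that change, the level, the medium and the question asked. What was hidden? Every number of the calculation. You get the same view now: `s1c(NC(=O)[C@H]([NH2+:10][C@@:4](OC(C)(C)C)(Oc2ccccc2)[O-:6])COCc2ccccc2)nc2ccc(OC(F)(F)F)cc21.[c:7]1(=[O:3])cccc[nH:11]1>>O(c1cc2c(nc(NC(=O)[C@H]([NH:10][C@:4](OC(C)(C)C)([OH:6])Oc3ccccc3)COCc3ccccc3)s2)cc1)C(F)(F)F.c1[c:7]([n:11]ccc1)[OH:3]`.

Read the left side with me. C4 carries a tert-butoxy group, a phenoxy group, O6 with a formal minus charge and N10 with a formal plus charge. N10 bears H10 and links C4 to the rest of the substrate. The pyridone holds H11 on its ring nitrogen N11, and O3 is the carbonyl oxygen on C7. On the right, O6 carries the former H11, N10 is neutral, O3 carries the former H10, and N11 bears no hydrogen. What has to change? Two bonds form, O6-H11 and H10-O3, and two break, N10-H10 and N11-H11.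

In kind, the step is a proton relay via 2-pyridone which converts a zwitterionic tetrahedral adduct into the neutral form.

What did the forecaster make of this? It reasoned that a separation of charge on C4 should be very high in energy in the gas phase. It expected the removal of that separation to release a large amount of energy, even after paying for the pyridone's change of tautomer. It concluded that so strongly downhill a step should have a low barrier. The forecaster argued that the reactant minimum should be shallow and that the zwitterion should be barely held.

And how would the protons move? The forecaster pictured one concerted but asynchronous motion. It judged the alkoxide oxygen O6 to be the stronger driving partner. It thought H11 should be strongly polarised toward O6. H11 should therefore have moved further than H10 at the saddle. The forecaster expected N11-H11 to be stretched clearly beyond a normal length. It expected the weak contact with O3 to lengthen N10-H10 somewhat.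

What does the calculation say?

The origin of the energies and coordinates is OrbMol v2, a neural network potential.

Gas-phase electronic energy is meant, measured from the minimum on the reactant side; at the reactant end the molecules form a single complex.

Compare the two sides of the step, and you meet a reaction energy that comes to -4.5 kcal/mol between the path's two minima, with the products together as one complex. How high is the climb? The calculation arrives at a barrier that comes to 4.0 kcal/mol. The blind guess of 3.0 kcal/mol for the barrier lies 1.0 kcal/mol under the calculated value. A single arrangement and conformer of the partners was followed, and a lower one may exist.

Now the geometry, beginning with the two bonds that form. In the product you see an O6-H11 distance of 1.00 Å in the path's last minimum and an H10-O3 distance of 0.99 Å at the path's end. Turn to the saddle point itself. H10-O3 at the transition state, 1.20 Å, is shorter than O6-H11, 1.49 Å.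

How far have the bonds changed there? The Wiberg bond orders are those of GFN2-xTB. The two bonds that form show O6-H11 with a bond order of 0.17 at the saddle point and H10-O3 with a bond order of 0.44. The two bonds that break show N10-H10 with a bond order of 0.42 and N11-H11 with a bond order of 0.71. Among the bonds to carbon you find C4-O6 with a bond order of 1.24, N10-C4 with a bond order of 0.81 and O3-C7 with a bond order of 1.34.

That leaves the two lengths in question. Take N10-H10 on the substrate. The reactant has N10-H10 at 1.05 Å at the start of the path, and the saddle point has N10-H10 of length 1.31 Å in the transition structure. The forecast of 1.10 Å for N10-H10 is 0.21 Å shorter than the calculated value.

What of N11-H11 on the pyridone? Here the reactant shows N11-H11 of length 1.04 Å at the start of the path, and the saddle point shows N11-H11 of length 1.09 Å at the saddle. The guess of 1.25 Å for N11-H11 is 0.16 Å longer than the calculated value. The forecast that H11 would have moved further than H10 at the saddle does not hold: H10 has moved further. The potential was fitted to ωB97M-V/def2-TZVPD. To match DFT on similar steps, the energy of the saddle point was lowered by three tenths of a kcal/mol. Zero-point energy is not part of the electronic energies, and a hydrogen moves in this step.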